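`COC(=O)[C:7]1=[CH:1][C@H:4]2CC[C@@H:8]1[C:5]2=[O:6]`

On the board we have two bonds that must break, C4-C5 and C8-C5. Both run to C5, so C5 leaves with O6 as carbon monoxide. In the ring left behind, C4-C1 rises to a double bond, C7-C8 rises to a double bond, and C1-C7 drops to a single bond, while in the carbon monoxide C5-O6 rises to a triple bond. What remains is a six-membered ring with two double bonds.

Let us draw the two starting ketones side by side, `COC(=O)[C:7]1=[CH:1][C@H:4]2CC[C@@H:8]1[C:5]2=[O:6]` and `[O:6]=[C:5]1[C@H:8]2CC[C@@H:4]1[CH:1]=[C:7]2c1ccc(C(F)(F)F)cc1`. One carries a methoxycarbonyl group on C7, the other a 4-(trifluoromethyl)phenyl group on that same atom, and nothing else differs. C7 keeps all its neighbours. It sits right beside C8, an atom that loses its bond to C5, and it is joined through C1 to C4, the other atom that loses a bond to C5. What does exchanging that group do to the barrier? And what does it do to C8-C5, beside the group, and to C4-C5, with C1 in between?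

We need energies now, and what follows is electronic energy at ωB97M-V/def2-TZVP on geometries from B3LYP-D3(BJ)/def2-SVP in the gas phase wherever nothing else is named, with each barrier counted from the minimum at the reactant end of the path. In the calculation, going from the methoxycarbonyl member to the 4-(trifluoromethyl)phenyl member raises the barrier in electronic energy above the minimum at the reactant end of the path at ωB97M-V/def2-TZVP//B3LYP-D3(BJ)/def2-SVP in the gas phase by 2.3 kcal/mol, from 35.5 kcal/mol to 37.8 kcal/mol.

Let us put the two transition states side by side and take the bonds one at a time. C8 is the neighbour of C7, and we begin there. What is the length of C8-C5 in each? C8-C5 at the transition state of the 4-(trifluoromethyl)phenyl member, 2.06 Å, is longer than that bond at the transition state of the methoxycarbonyl member, 2.01 Å. Then we move through C1 to C4 and ask the same of C4-C5. C4-C5 at the transition state of the 4-(trifluoromethyl)phenyl member, 2.15 Å, is shorter than that bond at the transition state of the methoxycarbonyl member, 2.22 Å. Inside each structure we can also lay the two breaking bonds beside each other. C4-C5 at the transition state of the methoxycarbonyl member, 2.22 Å, is longer than C8-C5, 2.01 Å, and C4-C5 at the transition state of the 4-(trifluoromethyl)phenyl member, 2.15 Å, is longer than C8-C5, 2.06 Å.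

We turn to bond orders, and the bond orders are of Wiberg's kind, in the IAO basis, at B3LYP-D3(BJ)/def2-SVP. How far have the two breaking bonds come? In the computed structures, the mean share of their change in bond order that the two breaking bonds have made at the transition state of the methoxycarbonyl member, 58%, and that at the transition state of the 4-(trifluoromethyl)phenyl member, 57%, are about the same. How evenly do they change? Here the synchronicity at the transition state of the methoxycarbonyl member, 0.89, is smaller than that at the transition state of the 4-(trifluoromethyl)phenyl member, 0.95. And where on the path do these saddle points stand? The transition state is central in both members.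

Where does each step end? For the whole step, the reaction energy in electronic energy between the minima at the two ends of the path at ωB97M-V/def2-TZVP//B3LYP-D3(BJ)/def2-SVP in the gas phase for the 4-(trifluoromethyl)phenyl member, 5.9 kcal/mol, is higher than that for the methoxycarbonyl member, 4.4 kcal/mol.

And the C4-C5 distance at the transition state: does it go along with the barrier in this pair?

In this pair the lower barrier in electronic energy above the minimum at the reactant end of the path at ωB97M-V/def2-TZVP//B3LYP-D3(BJ)/def2-SVP in the gas phase goes with the longer C4-C5 distance at the transition state.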